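Start with what you can read off the drawing, `CC[S:3][O:9][CH2:6][C:5]#[C:4]C>>CC[S@:3]([C:4](C)=[C:5]=[CH2:6])=[O:9]`, and look at which groups sit on or next to the reacting atoms. The step drawn here, read from left to right, is a [2,3]-sigmatropic rearrangement of a propargylic sulfenate to an allenyl sulfoxide.

What sits on the sulfur? S3 carries an ethyl group and a single bond to O9, and it has no further neighbour. O9 links S3 to C6, a methylene carbon. C6 is attached to C5, one end of the triple bond. C5 bears no substituent of its own: its two neighbours are C6 and C4. At the other end of the triple bond stands C4, with a methyl group on it. Which atoms take part, then? You have five of them in a row: S3, O9, C6, C5 and C4. The ethyl group on S3 and the methyl group on C4 stay attached from start to finish.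

What happens along that row? One bond breaks and one forms. C6-O9 breaks, and C4-S3 forms, joining the sulfur to the methyl-bearing end of the triple bond. At the saddle point the reacting atoms form a ring of five atoms.

And what is new in the product? O9 now stands on S3 alone, and O9-S3 rises to a double bond. C5-C6 rises to a double bond, with C6 as a methylene end. C4-C5, a triple bond in the reactant, is a double bond here, and C4 holds its methyl group and the new bond to S3.

The geometries come from B3LYP-D3(BJ)/def2-SVP; the barriers, electronic energies in the gas phase, count from the reactant at its lowest located minimum. At B3LYP-D3(BJ)/def2-SVP this step's barrier is 23.2 kcal/mol, at ωB97M-V/def2-TZVP 24.1 kcal/mol: a move by +0.9 kcal/mol. In its class, 42 steps computed alike, the same change comes to +1.7 kcal/mol in the median and to between +0.2 kcal/mol and +3.6 kcal/mol in eight of ten: this step lies inside that span. What to allow for on a next step of this class computed alike: 1.9 kcal/mol around the barrier at B3LYP-D3(BJ)/def2-SVP with the class's median added, as in eight of ten or more of these steps. For this step too the sum came within the allowance: 24.9 kcal/mol, 0.8 kcal/mol from its barrier at ωB97M-V/def2-TZVP; taken as it is, the barrier at B3LYP-D3(BJ)/def2-SVP misses that at ωB97M-V/def2-TZVP by 0.9 kcal/mol; this step is itself among the 42 steps counted.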